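The forecaster could see the two drawn structures, the list of bonds that change, the method and the medium. It could see no energy, no distance and no bond order. The reactant is `C[C:7]1(O)[NH:9][C:8]1(C)[OH:1]`, a three-membered ring made of C7, C8 and N9, in which each ring carbon bears a methyl group and a hydroxyl group. The product is `[H]/[N:9]=[C:8](/C)[C:7](C)(O)[OH:1]`, an open chain. Set side by side, the two pictures show that C7-N9 breaks, C8-O1 breaks and C7-O1 forms. The hydroxyl oxygen O1 sits on C8 in the reactant and on C7 in the product, where C7 bears two hydroxyl groups. C8-N9 is drawn single in the reactant and double in the product. The four reacting atoms C7, C8, N9 and O1 form a four-membered ring at the transition state.

The forecaster reasoned that opening the small ring and making the carbon-nitrogen double bond should put the product below the reactant. It thought that the hydroxyl group on C7 and the methyl groups would support C7 as its bond to nitrogen loosens. It also argued that a hydroxyl group should be a poor migrating group. The forecaster pictured a transition state with two bonds largely broken and the new carbon-oxygen bond only partly made, and it expected a high barrier for that reason. For the geometry, it expected C7-N9 to be stretched beyond its ring value and C8-O1 to be lengthened as well, with the oxygen expected to bridge both carbons. The forecaster concluded that the transition state should be late, because it thought bond breaking would be advanced while the new bond was still forming.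

Now the geometry of the saddle point. The calculation gives 2.22 Å for C7-O1 and 2.36 Å for C7-N9 and 1.75 Å for C8-O1 at the transition state. To judge the bonds by something other than distance, a convention is needed: by bond order is meant the Wiberg bond order in the IAO basis, by charge the IAO charge, at B3LYP-D3(BJ)/def2-SVP on the data set's geometries. On that footing the calculation gives a bond order of 0.22 for C7-N9 at the transition state and a bond order of 0.48 for C8-O1. For the other two bonds it gives a bond order of 0.21 for C7-O1 and a bond order of 1.43 for C8-N9. On how far each has come: C7-N9 has made 81% of its change in bond order, C8-O1 has made 53% of its change in bond order, and C7-O1 has made 21% of its change in bond order. Over the set, on average the three forming and breaking bonds stand at 52% of their change in bond order. The calculation also gives a synchronicity of 0.70 at the transition state. The charges at the two migration carbons come out as a charge of 0.38 e on C7 at the transition state and a charge of 0.26 e on C8.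

The next question is how high the saddle point stands. For the energies, what follows is electronic energy at B3LYP-D3/TZVP in the gas phase wherever nothing else is named, with each barrier counted from the reactant as the data set optimised it on its own. The saddle point and the energies, at B3LYP-D3/TZVP, come from the RGD1 data set, which assigned the saddle point to this reaction with a trained classifier and reports no path followed from it at a DFT level; ours, on the data set's geometries, are the bond orders and charges, at B3LYP-D3(BJ)/def2-SVP. The calculation gives a barrier in electronic energy at B3LYP-D3/TZVP in the gas phase (above the reactant as the data set optimised it on its own) that comes to 46.7 kcal/mol. Between the two sides it gives a -21.7 kcal/mol reaction energy in electronic energy at B3LYP-D3/TZVP in the gas phase (between the molecules of the two sides, each as the data set optimised it on its own). For the way back it gives a reverse barrier of 68.5 kcal/mol in electronic energy at B3LYP-D3/TZVP in the gas phase (above the product as the data set optimised it on its own).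

That leaves the verdicts, item by item. On the barrier: the blind forecast of 35.0 kcal/mol for the barrier in electronic energy at B3LYP-D3/TZVP in the gas phase (above the reactant as the data set optimised it on its own) came out 11.7 kcal/mol too low. On the ring bond to nitrogen: the blind forecast of 2.05 Å for C7-N9 at the transition state came out 0.31 Å too short. On the bond from C8 to the migrating oxygen: the forecast of 1.90 Å for C8-O1 came out 0.15 Å too long, which counts as a hit. On the position of the saddle point: the blind forecast that the transition state would be late does not hold: the saddle point is central.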